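In `Fc1cccc([N+:3]([BH3-:4])=[CH2:9])c1>>Fc1cccc([N:3]([BH2:4])[CH3:9])c1` one bond has to be made, H4-C9, and one has to be broken, B4-H4. As drawn, from left to right, this step is a hydride shift from boron to carbon in the Lewis adduct of a borane and an imine. The step starts from the Lewis adduct of the borane and the imine, and the B-N bond stays; the saddle point and the path are computed here for that adduct alone, in the gas phase. The reactant carries three hydrogens on boron atom B4, and H4 is one of them. B4 is bonded to N3 and bears the formal negative charge of the molecule. N3 bears the formal positive charge and has three neighbours: B4, a carbon of the aromatic ring, and C9, to which it is joined by a double bond. C9 is a methylene end with two hydrogens and no other neighbour. The six-membered aromatic ring bears a fluorine meta to the carbon attached to N3. B4 and C9 are both bonded to N3, and H4 changes partner between these two atoms. The product has a methyl group at C9, with the former H4 among its three hydrogens, and C9-N3 drops to a single bond. B4 now bears two hydrogens, and neither B4 nor N3 carries a formal charge. Electronic energies in the gas phase, barriers from the reactant at its lowest located minimum; both levels on geometries from B3LYP-D3(BJ)/def2-SVP. The barrier of this step: 26.2 kcal/mol at B3LYP-D3(BJ)/def2-SVP; 26.4 kcal/mol at ωB97M-V/def2-TZVP; the move, +0.2 kcal/mol. Of its class 108 steps are computed alike: for them that move has a median of -0.6 kcal/mol, and eight of ten lie between -1.8 kcal/mol and +0.3 kcal/mol: this step lies inside that span. The allowance is larger than the size of the class's median move, -0.6 kcal/mol, and carries more weight; what carries over to a next step computed alike is the barrier at B3LYP-D3(BJ)/def2-SVP plus the class's median, with an allowance of 1.2 kcal/mol, as an estimate of the barrier at ωB97M-V/def2-TZVP: in the class itself that held for eight of ten or more of the steps. Left as they are, this step's two barriers are 0.2 kcal/mol apart; the sum comes to 25.6 kcal/mol with the median, 0.8 kcal/mol away: within the allowance; for this one step adding the median widens the miss. This step belongs to the 108 steps counted.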